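In `C[c:8]1[nH][c:1](O)[cH:3][cH:7]1>>C[C@@:8]12N[C@:1]1(O)[CH:3]=[CH:7]2`, C1-C8 has to be made, but which other bonds change, and how high is the barrier?

In this step, as in every member of its class, a carbon-carbon bond forms, an aromatic carbon-carbon bond becomes a double bond, two aromatic carbon-carbon bonds become single bonds and two aromatic carbon-nitrogen bonds become single bonds; the members are steps that start from one molecule, all from two public data sets and recomputed here. The sorting looks at the changing bonds and at which of them share an atom, at nothing beyond in the molecule; the members hold up to 9 non-hydrogen atoms.

Start with the drawing of the reactant. It is a five-membered aromatic ring of four carbons and one nitrogen. The nitrogen carries a hydrogen and stands between C8 and C1. C8 bears a methyl group and C1 bears a hydroxyl group. C3 and C7 link C1 to C8 along the other side of the ring, and each bears one hydrogen.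

The new bond C1-C8 forms across the ring, between the two carbons that flank the nitrogen. The other labelled bonds change order as drawn: C1-C3 drops to a single bond, C3-C7 rises to a double bond, and C8-C7 drops to a single bond.

The product is a fused bicyclic molecule. C1-C8 is the edge shared by a new three-membered ring, closed through the nitrogen, and a new four-membered ring, closed through C3 and C7. C1 now bears the hydroxyl group, the nitrogen, C3 and C8, and C8 bears the methyl group, the nitrogen, C7 and C1.

The two barriers told here count from the minimum at the reactant end of the path; in this class one molecule passes through the saddle point; all at B3LYP-D3(BJ)/def2-SVP in the gas phase, the geometries and harmonic frequencies too. A barrier with zero-point energy is the electronic barrier plus the change in the energy that vibrations retain at absolute zero. In electronic energy the barrier is 98.8 kcal/mol, with zero-point energy 96.2 kcal/mol: this step's correction comes to -2.6 kcal/mol. 58 of this class's steps give a median correction of -2.4 kcal/mol; their middle four fifths span -2.9 kcal/mol to -1.6 kcal/mol; the step told here lies inside that range. With only the electronic barrier of a further step in hand: take off 2.4 kcal/mol, keep 0.8 kcal/mol as margin; at least four of five counted steps lay inside. What the median correction gives here, 96.4 kcal/mol, misses the computed 96.2 kcal/mol by 0.2 kcal/mol: inside the margin.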